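Let us look at what sits on the reacting atoms in `COC(=O)[C:5](C)=[N+:9]=[N-:7].CC(=O)OCC[C:3]#[CH:6]>>COC(=O)[C@@:5]1(C)[N:9]=[N:7][C:3](CCOC(C)=O)=[CH:6]1`. C5, the carbon of the diazo group, carries a methyl group and a methyl ester, and it is bonded to N9, which in turn is bonded to the terminal N7. On the alkyne, C6 is the terminal carbon with its hydrogen, and C3 carries a chain of two methylene groups that ends in an acetate ester.

The step drawn here, read from left to right, is a 1,3-dipolar cycloaddition of a diazo compound to an alkyne.

Reading across the arrow, C5-C6 forms and N7-C3 forms, and these are the two new bonds of the step. C5-N9 drops to a single bond. C6-C3 is drawn triple on the left and double on the right. In the product, C5 has four single bonds: to the methyl group, to the ester carbon, to N9 and to C6.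

The saddle point and the minima on both sides are optimised at B3LYP-D3(BJ)/def2-SVP, in the gas phase. At the saddle point the reacting atoms form a ring of five atoms, and the carbonyl group on C5 is s-trans, with its oxygen on the side of its bond to C5 away from the double bond C5-N9. Every other level is a single point on those geometries.

So what does each level make of this one saddle point? How high is the barrier at each, and how far does each number lie from the one at the geometry's own level? And what does each level give for the reaction energy?

Unless something else is named, barriers are counted from the separated molecules and given in electronic energy, in the gas phase, at B3LYP-D3(BJ)/def2-SVP. For this step the calculation gives a barrier that comes to 10.9 kcal/mol in electronic energy above the separated molecules at B3LYP-D3(BJ)/def2-SVP in the gas phase. The opening single point brings a barrier that comes to 20.5 kcal/mol in electronic energy above the separated molecules at B3LYP/6-31G(d)//B3LYP-D3(BJ)/def2-SVP in the gas phase. Next stands a barrier that comes to 15.3 kcal/mol in electronic energy above the separated molecules at B3LYP-D3(BJ)/def2-TZVP//B3LYP-D3(BJ)/def2-SVP in the gas phase. Staying with that basis set and changing the functional, we reach a barrier that comes to 15.9 kcal/mol in electronic energy above the separated molecules at ωB97M-V/def2-TZVP//B3LYP-D3(BJ)/def2-SVP in the gas phase.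

Now the reaction energies, with the levels in the same order. The optimised minima give a -50.0 kcal/mol reaction energy in electronic energy between the separate, relaxed molecules of the two sides at B3LYP-D3(BJ)/def2-SVP in the gas phase. The opening single points on those minima bring a -42.3 kcal/mol reaction energy in electronic energy between the separate, relaxed molecules of the two sides at B3LYP/6-31G(d)//B3LYP-D3(BJ)/def2-SVP in the gas phase. Next on the board we write a -42.3 kcal/mol reaction energy in electronic energy between the separate, relaxed molecules of the two sides at B3LYP-D3(BJ)/def2-TZVP//B3LYP-D3(BJ)/def2-SVP in the gas phase. The remaining entry is a -51.4 kcal/mol reaction energy in electronic energy between the separate, relaxed molecules of the two sides at ωB97M-V/def2-TZVP//B3LYP-D3(BJ)/def2-SVP in the gas phase.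

We return to the barrier and hold each level against the geometry's own. From B3LYP-D3(BJ)/def2-SVP to B3LYP/6-31G(d)//B3LYP-D3(BJ)/def2-SVP the barrier, counted from the separated molecules, rises by 9.6 kcal/mol; both barriers are in electronic energy in the gas phase. For the next level on our list, from B3LYP-D3(BJ)/def2-SVP to B3LYP-D3(BJ)/def2-TZVP//B3LYP-D3(BJ)/def2-SVP the barrier, counted from the separated molecules, rises by 4.4 kcal/mol; both barriers are in electronic energy in the gas phase. And for the remaining one, from B3LYP-D3(BJ)/def2-SVP to ωB97M-V/def2-TZVP//B3LYP-D3(BJ)/def2-SVP the barrier, counted from the separated molecules, rises by 5.0 kcal/mol; both barriers are in electronic energy in the gas phase.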